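Look at the bonds that have to go in `CC(C)[C:3]1=[C:6](C)[C@@H:9]2CC[C@H:8]1[C:7]2=[O:5]>>CC(C)[C:3]1=[CH:8]CC[CH:9]=[C:6]1C.[C-:7]#[O+:5]`: C8-C7 and C9-C7 break, and no bond forms between atoms that were apart. What are those two bonds? Both join the carbonyl carbon C7 to a bridgehead, so you are looking at a one-carbon bridge that leaves the bicyclic skeleton as one small molecule.

Now read the reactant on its own, `CC(C)[C:3]1=[C:6](C)[C@@H:9]2CC[C@H:8]1[C:7]2=[O:5]`. C7 carries O5 as a ketone and spans C8 and C9. These two are the bridgeheads, each a ring carbon with one hydrogen. Two methylene carbons link them on one side; C3 and C6, which share the drawn double bond, link them on the other. C3 bears the isopropyl group and C6 bears the methyl group, so the two sides differ: C8 is joined to the carbon with the isopropyl group, C9 to the carbon with the methyl group. Count the ring that stays: C3, C6, C9, the two methylene carbons and C8 make six atoms.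

What becomes of that ring? Read the product, `CC(C)[C:3]1=[CH:8]CC[CH:9]=[C:6]1C`. C8-C3 rises to a double bond, C6-C9 rises to a double bond, and C3-C6 drops to a single bond. The six-membered ring now holds two double bonds, linked through C3-C6, and the two methylene carbons stay as they were. And the bridge? It departs as carbon monoxide, `[C-:7]#[O+:5]`, with C7-O5 drawn double in the reactant and triple in the product. Three changes in the ring, two at the bridgeheads, one in the carbonyl: that is the whole list.

How high is the barrier to losing the bridge?

Energies are electronic, at B3LYP-D3(BJ)/def2-SVP; the barrier is counted from the minimum at the reactant end of the path; each number in a solvent rests on single points at the gas-phase geometries and is set against the gas phase; 0.5 kcal/mol or less counts as about the same. For this loss of C7 and O5 from `C[C:6]1=[C:3](C(C)C)[C@H:8]2CC[C@@H:9]1[C:7]2=[O:5]`, the calculation finds a barrier of 36.8 kcal/mol in the gas phase. With the conductor-like model, acetonitrile raises the barrier by 2.0 kcal/mol; toluene raises it by 1.1 kcal/mol. With SMD, acetonitrile raises the barrier by 2.9 kcal/mol; toluene raises it by 2.2 kcal/mol. The two continuum models part most for toluene: SMD gives a barrier 1.1 kcal/mol higher than the conductor-like model. By charge is meant the IAO charge. The labelled atoms are the ring carbons C3 and C6 of the drawn double bond, the bridgeheads C8 and C9, the carbonyl carbon C7 and its oxygen O5: at them C8-C7 and C9-C7 break, C8-C3 and C6-C9 rise to double bonds, C3-C6 drops to a single bond, and C7-O5 is drawn double in the reactant and triple in the product. Signs aside, the labelled atoms bear 0.44 e less charge at the transition state than at the reactant end of the path. Of every 100 steps computed alike whose labelled atoms bear over 0.10 e less charge, signs aside, at the transition state, acetonitrile in the conductor-like model lowers the barrier in 31, leaves it about the same in 35 and raises it in 34: this step is one of the 34 with the higher barrier; in SMD acetonitrile raises this step's barrier.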